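At the reactant end of the path the drawing is all that can be trusted, so start there, with every atom accounted for: `C=C/[CH:7]=[N+:9](\C)[CH2-:8].CO[CH:4]=[CH2:3]>>C=C[C@@H:7]1[N:9](C)[CH2:8][C@H:4](OC)[CH2:3]1`. The step drawn here, read from left to right, is a 1,3-dipolar cycloaddition of an azomethine ylide to an alkene.

Check the left-hand species, `C=C/[CH:7]=[N+:9](\C)[CH2-:8]`. C7 carries a vinyl group and a hydrogen and is double-bonded to N9. N9 bears the positive charge and a methyl group, and C8 is a methylene end with the negative charge. Now the right-hand species, `CO[CH:4]=[CH2:3]`. C3 and C4 share a double bond, and C4 bears the methoxy group.

What must change can be read off the product, `C=C[C@@H:7]1[N:9](C)[CH2:8][C@H:4](OC)[CH2:3]1`. C7-C3 forms, and C8-C4 forms. C7-N9 drops to a single bond, and C3-C4 drops to a single bond. In the drawn product C7, N9, C8, C4 and C3 make up a ring of five atoms, N9 and C8 carry no formal charge, the vinyl group stays on C7, the methoxy group stays on C4, and both C7 and C4 are stereocentres.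

Distances and energies lie beyond any drawing, and for those there is the calculation alone. What follows is electronic energy at B3LYP-D3(BJ)/def2-SVP in the gas phase, with each barrier counted from the complex of the two partners, wherever nothing else is named. Bond orders are Wiberg bond orders in the IAO basis and charges are IAO charges.

How far apart do C7 and C3 stand, and C8 and C4? 2% into the stretch of the path in which the bonds change, the electronic energy at B3LYP-D3(BJ)/def2-SVP in the gas phase stands at 2.0 kcal/mol above the complex of the two partners; C7-C3 is 2.77 Å long (bond order 0.07), C8-C4 is 2.76 Å long (0.08).

Where does the transition state lie? The transition state lies at 37% of the stretch of the path in which the bonds change.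

How high is it, then? The calculation finds a barrier that comes to 6.3 kcal/mol above the complex of the two partners, in electronic energy at B3LYP-D3(BJ)/def2-SVP in the gas phase. And a second calculation? It gives a barrier that comes to 7.2 kcal/mol above the complex of the two partners, in electronic energy at ωB97M-V/def2-TZVP//B3LYP-D3(BJ)/def2-SVP in the gas phase.

A position on the path is one thing; what of the bonds themselves at that saddle point? Judged by how far the bond changes have come at the transition state, 28% on average (under 40% early, over 60% late), the transition state is early; the per cent of the stretch says where it lies on the way, which is another measure. The path runs in one stage.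

The atoms to check again are C7, C3, C8 and C4. How long are C7-C3 and C8-C4 on the far side of the transition state? 98% into the stretch of the path in which the bonds change, the electronic energy at B3LYP-D3(BJ)/def2-SVP in the gas phase stands at 37.3 kcal/mol below the complex of the two partners; C7-C3 is 1.75 Å long (bond order 0.89), C8-C4 is 1.61 Å long (0.93).

The path goes on beyond the point at 98% of that stretch: the energy there is still 9.6 kcal/mol above the minimum at the product end of the path. The step carries a -46.9 kcal/mol reaction energy between the minima at the two ends of the path, in electronic energy at B3LYP-D3(BJ)/def2-SVP in the gas phase. This step's reaction energy is better taken from ωB97M-V/def2-TZVP, which on the same geometries gives -57.8 kcal/mol.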